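`CC[C:8]#[N+:3][N-:9]C.CCC[C:6]#[N:2]`

C8-N2 and N9-C6 are the two bonds that have to be made in `CC[C:8]#[N+:3][N-:9]C.CCC[C:6]#[N:2]>>CCC[c:6]1[n:9](C)[n:3][c:8](CC)[n:2]1`, and no bond is broken outright.

The step drawn here, read from left to right, is a 1,3-dipolar cycloaddition of a nitrile imine to a nitrile.

What does each molecule bring to the step? The nitrile imine `CC[C:8]#[N+:3][N-:9]C` offers a chain of three atoms: C8, N3 and N9. C8 bears an ethyl group and is triple-bonded to N3, which carries a formal positive charge. N9 is singly bonded to N3, carries a formal negative charge and bears a methyl group. The nitrile `CCC[C:6]#[N:2]` offers its triple bond between N2 and C6, and C6 bears a propyl group.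

What is new in the product? `CCC[c:6]1[n:2][c:8](CC)[n:3][n:9]1C` holds a five-membered ring of two carbons and three nitrogens, closed by C8-N2 and N9-C6. The formal charges are gone, and C8-N3 and N2-C6, triple in the reactants, are now ring bonds. The ethyl group stands on C8, the propyl group on C6 and the methyl group on N9, while N2 and N3 bear no substituent.

Geometries from B3LYP-D3(BJ)/def2-SVP; on them electronic energies in the gas phase, barriers from the separated molecules.

3.7 kcal/mol at B3LYP-D3(BJ)/def2-SVP, 6.8 kcal/mol at B3LYP-D3(BJ)/def2-TZVP: this step's barrier moves by +3.1 kcal/mol between the two.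

The class's own record, 39 steps computed alike: a median move of +3.6 kcal/mol, eight of ten from +2.6 kcal/mol to +4.2 kcal/mol: this step lies inside that span.

What carries over to a next step computed alike is the barrier at B3LYP-D3(BJ)/def2-SVP plus the class's median, with an allowance of 1.0 kcal/mol, as an estimate of the barrier at B3LYP-D3(BJ)/def2-TZVP: of the steps counted, eight of ten or more bear that out.

Left as it stands, this step's 3.7 kcal/mol at B3LYP-D3(BJ)/def2-SVP lies 3.1 kcal/mol from its barrier at B3LYP-D3(BJ)/def2-TZVP; with the median added the sum reads 7.3 kcal/mol and misses by 0.5 kcal/mol: within the allowance.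

This step is itself among the 39 steps counted.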